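What is the barrier of this step, where does it stand among the steps of its class, and what is to be allowed for on a next step of that class? In `C/[N+:8]([CH2-:3])=[CH:7]\C#N.CC(=O)N[CH:2]=[CH2:9]>>CC(=O)N[C@@H:2]1[C@@H:7](C#N)[N:8](C)[CH2:3][CH2:9]1`, a cyano group sits on C7, a methyl group sits on N8, and the nitrogen of an acetamide group sits on C2. The step drawn here, read from left to right, is a 1,3-dipolar cycloaddition of an azomethine ylide to an alkene.

The first molecule, `[CH2-:3]/[N+:8](C)=[CH:7]/C#N`, is the ylide, and its three-atom unit runs C3, N8, C7. N8 bears the formal positive charge and C3, a methylene end, bears the formal negative charge. N8 is drawn with a double bond to C7, and C7 bears one hydrogen beside its cyano group. The second molecule, `[CH2:9]=[CH:2]NC(C)=O`, is the alkene. C2 bears one hydrogen and the amide nitrogen, which keeps its own hydrogen and carries an acetyl group; C9 is a methylene end with no substituent. Two bonds form, C7-C2 and C3-C9, one at each end of the three-atom unit, and C2-C9 and C7-N8 each drop to a single bond. No bond breaks in this step. The saddle point of this step has the exo shape. The product `CC(=O)N[C@H:2]1[CH2:9][CH2:3][N:8](C)[C@@H:7]1C#N` holds one new five-membered ring with N8 as its only nitrogen. N8 is now a neutral amine nitrogen bearing its methyl group. C7 and C2 are neighbouring ring carbons, the one bearing the cyano group and the other the acetamide nitrogen, and each is a stereocentre as drawn. C3 and C9 are neighbouring ring methylene carbons.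

Barriers from the complex of the two partners, in electronic energy, in the gas phase, on geometries optimised at B3LYP-D3(BJ)/def2-SVP. The two molecules first bind to a complex that lies 11.6 kcal/mol below them at B3LYP-D3(BJ)/def2-SVP; the saddle point lies above that complex and 1.5 kcal/mol below the separated molecules: hence the barriers here count from the complex. Keep basis-set superposition in mind: with a double-zeta basis, partners that sit close use each other's basis functions, so the complex and the saddle point both come out a few kcal/mol too low relative to the separated molecules. This step's barrier is 10.1 kcal/mol at B3LYP-D3(BJ)/def2-SVP and 10.9 kcal/mol at ωB97M-V/def2-TZVP: it moves by +0.8 kcal/mol. That move has a median of +1.5 kcal/mol in its class (308 steps computed alike) and runs from +0.4 kcal/mol to +2.5 kcal/mol in eight of ten: this step lies inside that span. Add the class's median to a barrier at B3LYP-D3(BJ)/def2-SVP: in eight of ten or more of these steps the sum lay within 1.1 kcal/mol of the barrier at ωB97M-V/def2-TZVP; on a next step of the class allow for as much. For this step the sum is 11.6 kcal/mol and the barrier at ωB97M-V/def2-TZVP 10.9 kcal/mol: 0.7 kcal/mol apart, within the allowance; taken as it is, the barrier at B3LYP-D3(BJ)/def2-SVP misses that at ωB97M-V/def2-TZVP by 0.8 kcal/mol; this step is one of the 308 steps counted.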